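Question: how does the barrier of the ring closure that turns `N/[C:2](=[CH:4]\O)N[CH:7]=[O:6]` into `NC12NC1OC2O` change when the same saddle point is evaluated at several levels of theory?

The bonds change in a ring of four atoms at the saddle point: C2, C4, O6 and C7. The labelled reaction is `N/[C:2](N[CH:7]=[O:6])=[CH:4]\O>>N[C:2]12N[CH:7]1[O:6][CH:4]2O`. In the reactant, C2 and C4 are the two carbons of an alkene. C2 carries an amino group and the nitrogen of a formamide group, and C4 carries a hydroxyl group. C7 and O6 are the carbon and oxygen of the formyl group, which is joined to C2 through that nitrogen. Two bonds are new in the product. C2-C7 forms, and with the nitrogen that already links these two carbons it closes a ring of three atoms. C4-O6 forms, and C2, C4, O6 and C7 then make up a second ring of four atoms that shares the C2-C7 edge. To make room for the new bonds, C2-C4 drops to a single bond and C7-O6 drops to a single bond. One open chain thus becomes a bicyclic product in a single step.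

What remains open are the energies. How high is the climb to the saddle point, where does the product lie against the reactant, and how much does each number move with the level chosen? For what comes next, the level is B3LYP-D3(BJ)/def2-SVP in the gas phase and the energies are given in electronic energy, unless something else is named; a barrier is counted from the minimum at the reactant end of the path.

At the level of the geometries the calculation gives a barrier of 80.4 kcal/mol in electronic energy above the minimum at the reactant end of the path at B3LYP-D3(BJ)/def2-SVP in the gas phase. For the product side it gives a reaction energy of 53.3 kcal/mol in electronic energy between the minima at the two ends of the path at B3LYP-D3(BJ)/def2-SVP in the gas phase.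

Now come the single points, one after another. The calculation gives a barrier of 80.9 kcal/mol in electronic energy above the minimum at the reactant end of the path at B3LYP/def2-SVP//B3LYP-D3(BJ)/def2-SVP in the gas phase. Against the starting value, going from B3LYP-D3(BJ)/def2-SVP to B3LYP/def2-SVP//B3LYP-D3(BJ)/def2-SVP, in electronic energy in the gas phase, moves the barrier, counted from the minimum at the reactant end of the path, by 0.4 kcal/mol, which counts as about the same. The product side comes out as a reaction energy of 53.2 kcal/mol in electronic energy between the minima at the two ends of the path at B3LYP/def2-SVP//B3LYP-D3(BJ)/def2-SVP in the gas phase.

The next functional comes with another basis set. Here the calculation gives a barrier of 77.7 kcal/mol in electronic energy above the minimum at the reactant end of the path at M06-2X/def2-TZVP//B3LYP-D3(BJ)/def2-SVP in the gas phase. In this case, going from B3LYP-D3(BJ)/def2-SVP to M06-2X/def2-TZVP//B3LYP-D3(BJ)/def2-SVP, in electronic energy in the gas phase, lowers the barrier, counted from the minimum at the reactant end of the path, by 2.7 kcal/mol. For the two ends it gives a reaction energy of 44.1 kcal/mol in electronic energy between the minima at the two ends of the path at M06-2X/def2-TZVP//B3LYP-D3(BJ)/def2-SVP in the gas phase.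

The remaining functional uses that same basis set. The calculation gives a barrier of 76.1 kcal/mol in electronic energy above the minimum at the reactant end of the path at ωB97M-V/def2-TZVP//B3LYP-D3(BJ)/def2-SVP in the gas phase, and for the two ends a reaction energy of 44.4 kcal/mol in electronic energy between the minima at the two ends of the path at ωB97M-V/def2-TZVP//B3LYP-D3(BJ)/def2-SVP in the gas phase. As for the shift, going from B3LYP-D3(BJ)/def2-SVP to ωB97M-V/def2-TZVP//B3LYP-D3(BJ)/def2-SVP, in electronic energy in the gas phase, lowers the barrier, counted from the minimum at the reactant end of the path, by 4.3 kcal/mol.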